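The reaction as drawn, `CC(=O)[C:5]#[N+:6][O-:9].C[C:2]#[CH:3]>>CC(=O)[c:5]1[n:6][o:9][c:2](C)[cH:3]1`, has an acetyl group on C5 and a methyl group on C2, while C3 bears one hydrogen. One molecule is acetyl nitrile oxide: the carbonyl carbon of the acetyl group is joined directly to C5, C5 is triply bonded to N6, which carries the positive formal charge, and N6 is joined to O9, which carries the negative one. The other molecule is propyne, with its triple bond between C2 and C3 and its methyl group on C2. Two bonds form: C5-C3 joins the carbon end of the nitrile oxide to the alkyne carbon that bears the hydrogen, and O9-C2 joins the oxygen end to the alkyne carbon that bears the methyl group. What is new in the product is a ring of five atoms, C5, N6, O9, C2 and C3, an isoxazole, in which neither of the two triple bonds remains.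

42 reactions that we have computed ourselves make up a card (a summary in numbers, counted over reactions of one class) of this reaction's class: each is, as drawn, a 1,3-dipolar cycloaddition of a nitrile oxide to an alkyne; these reactions all pair a nitrile oxide with a terminal alkyne; for each the path counted is the one that bonds the substituted carbon of the alkyne to the oxygen end of the dipole. Electronic energies throughout, at ωB97M-V/def2-TZVP//B3LYP-D3(BJ)/def2-SVP in the gas phase; barriers are measured from the separated molecules. The card's barriers have a median of 11.2 kcal/mol; eight of ten lie between 8.6 kcal/mol and 14.7 kcal/mol. For a member left out, the estimate by the others' median lies 2.3 kcal/mol from its calculated barrier on the mean; it comes within two kcal/mol for 50% of the members. Without this reaction in the count the card's median, its estimate, is 11.3 kcal/mol. This reaction's barrier from the calculation itself is 10.2 kcal/mol. Among the card's barriers this one lies inside the span that holds eight of ten. The estimate is 1.1 kcal/mol too high; this miss is smaller than the card's mean error, 2.3 kcal/mol. At the saddle point, C5-C3: between 2.10 Å and 2.21 Å in eight of ten of the card's reactions, 2.16 Å by the card's estimate, 2.15 Å in the calculation; O9-C2: between 2.39 Å and 3.02 Å in eight of ten of the card's reactions, 2.68 Å by the card's estimate, 2.73 Å in the calculation.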